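We begin at the far end of `Cc1ccc(-c2cc3c(ncn[c:4]3[NH:1][C:5](C3CC3)=[O:2])o2)cc1`, compound P, with the methyl group on a benzene ring. That ring hangs from a five-membered ring holding an oxygen, and this ring is fused to a six-membered ring with two ring nitrogens. C4 of that ring carries N1, N1 carries H1, and N1 is bonded to the carbonyl carbon C5, whose other neighbours are O2 and a cyclopropyl ring.

Now we draw `Oc1ccc2c(c1)[O:6]C([C:9]([NH:8][c:10]1ccccc1)=[O:11])=CO2`, compound Q, and again we start at the far end, at the hydroxyl group on a benzene ring. We cross into the fused six-membered ring with two ring oxygens and reach the alkene carbon between O6 and C9. C9 holds O11 and N8, and N8 holds H8 and C10 of a phenyl ring.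

In each the step is a rotation about the carbon-nitrogen bond in an N-aryl amide. At the moving part we see the same set of neighbours twice: a carbonyl carbon, a nitrogen with a hydrogen, and an aromatic ring on that nitrogen. The differences sit on both sides of the axis. C5 bears a cyclopropyl ring, whereas C9 bears an alkene carbon with O6 beside it. C4 belongs to a ring with two nitrogens, whereas C10 belongs to a ring of carbons only.

The origin of both geometries and energies is OrbMol v2, which is a neural network potential. We take compound P first and follow the atoms around the axis. C4 and H1 of compound P trade places: C4 is on the side of O2 before the turn, H1 after the turn. C5-N1 of compound P is 1.38 Å before the turn, 1.45 Å at the saddle and 1.39 Å after the turn. The group joined through C4-N1 of compound P turns as well. The measure is gas-phase electronic energy, from the starting minimum. On the profile we find a 13.6 kcal/mol barrier for compound P. Each barrier comes from one starting conformer only. The second minimum of compound P sits 3.4 kcal/mol above the first. The potential stands in for ωB97M-V with def2-TZVPD.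

We move the marker to the other amide and repeat the walk. C10 and H8 of compound Q trade places: C10 is on the side of O11 before the turn, H8 after the turn. C9-N8 of compound Q goes from 1.36 Å before the turn to 1.44 Å in the transition structure and to 1.37 Å after the turn. We also track the amide hydrogen against the ring oxygen beside the carbonyl carbon. At the saddle point H8···O6 of compound Q comes to 3.3 Å; it is 2.1 Å before the turn and 3.8 Å after the turn. A turn about N8-C10 of compound Q comes with the motion. The profile here gives a climb of 18.9 kcal/mol to the saddle point for compound Q. The end of compound Q lies 4.6 kcal/mol above the start. One transition state was computed in each molecule, and others may exist.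

We now set the two climbs side by side on the board. From compound P to compound Q the barrier goes up by 5.3 kcal/mol. We add one last line, with the methyl group and the hydroxyl group at the far ends in view. These molecules differ in more than the groups beside the axis.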